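The case at hand is drawn as `c1ccccc1C(c1ccccc1)(CC[N:9]1CCN(CC1)c1c(cccc1)OC)C(=O)N(C)C.c1cc([CH2:2][Br:3])ccc1F>>N1(CC[N+:9](CCC(c2ccccc2)(C(N(C)C)=O)c2ccccc2)([CH2:2]c2ccc(cc2)F)CC1)c1c(OC)cccc1.[Br-:3]`. The substrate contains a six-membered ring with two nitrogen atoms, and a methoxyphenyl group sits on one of them. The other is N9, which bears three carbon substituents: two ring methylene groups and a chain of two methylene groups, then a carbon that holds two phenyl rings and a dimethylamide group. In the fluorobenzyl bromide, C2 is a methylene carbon joined to Br3 and to a fluorophenyl ring. What happens here is a halide displacement at carbon by a tertiary amine. One bond forms, N9-C2, and one breaks, C2-Br3; in the product N9 carries a formal positive charge, and bromide stands as a separate ion.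

What, then, does the structure between these two sides look like, and how long are N9-C2 and C2-Br3 there? The computed geometry has 2.09 Å for N9-C2 and 2.51 Å for C2-Br3 at the transition state. Set beside these, the same two bonds stand at N9-C2 at 1.53 Å in the path's last minimum and C2-Br3 at 1.96 Å at the reactant end of the path. Lengths of two different kinds of bond are hard to read against each other, and a second measure is useful. Here, the charges and the Wiberg bond orders are from GFN2-xTB. What are the bond orders of the two bonds in that structure? The computation gives an N9-C2 bond order of 0.28 in the transition state and a C2-Br3 bond order of 0.51.

How is charge shared out between the two molecules at that point? In the computed structure, the substrate has given up charge at the transition state, and the fluorobenzyl bromide has taken up charge at the saddle point.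

How high is the step? The source of structures and energies is OrbMol v2, which is a neural network potential. For its height, numbers mean gas-phase free energy (1 atm, 298 K, Grimme's treatment of low modes), counted from the separate molecules, except where stated. The step comes out with a 28.9 kcal/mol barrier. The path began from one initial conformer. The potential stands in for ωB97M-V/def2-TZVPD.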